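What has to happen to the bonds in `COC(C)(C)[C:4]#[CH:6].C[S:5][OH:1]>>COC(C)(C)[C:4](=[CH2:6])[S@@:5](C)=[O:1]`, and what does the barrier of this step come to?

Two bonds have to be made, C6-H1 and C4-S5, and one has to be broken, O1-H1. The step drawn here, read from left to right, is a syn addition of a sulfenic acid to an alkyne over five centres, giving the vinyl sulfoxide. Take the two molecules in turn. The alkyne `[CH:6]#[C:4]C(C)(C)OC` is terminal: C6 carries the one hydrogen of the triple bond, and C4 carries a saturated carbon that bears two methyl groups and a methoxy group. In the sulfenic acid `C[S:5][OH:1]`, S5 carries a methyl group and O1, and O1 carries H1. Each carbon of the triple bond takes one new partner: C4, the carbon with the substituent, takes S5, and C6, the carbon with the hydrogen, takes H1. C6-C4 drops to a double bond. In the vinyl sulfoxide `[CH2:6]=[C:4]([S@@:5](C)=[O:1])C(C)(C)OC`, C6 is a methylene end, and S5 bears the methyl group, C4 and a doubly bonded O1.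

In this class two molecules meet at the saddle point; level, geometries and harmonic frequencies: B3LYP-D3(BJ)/def2-SVP, gas phase; both barriers count from the separated molecules. The zero-point energy is the vibrational energy left at absolute zero; the saddle point's share less the starting point's is added to the electronic barrier. This step's barrier is 4.5 kcal/mol in electronic energy and 4.0 kcal/mol with zero-point energy: a correction of -0.5 kcal/mol. Four in five corrections among 338 counted steps of this class fall between -1.6 kcal/mol and -0.7 kcal/mol; the median is -1.3 kcal/mol; the step told here lies over that range. Taking 1.3 kcal/mol off the electronic barrier of each of these steps gave the one with zero-point energy to within 0.6 kcal/mol in at least four cases in five: the margin to keep. Tried on this step: 4.5 kcal/mol with 1.3 kcal/mol taken off comes to 3.2 kcal/mol; the calculation gives 4.0 kcal/mol: 0.8 kcal/mol off, outside the margin.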